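`COC(=O)[N-:2][N+:3](C)=[CH2:4].c1cncc([C:7]#[CH:9])c1>>COC(=O)[N:2]1[N:3](C)[CH2:4][C:7](c2cccnc2)=[CH:9]1`

`COC(=O)[N-:2][N+:3](C)=[CH2:4].COC[C:7]#[CH:9]>>COC[C:7]1=[CH:9][N:2](C(=O)OC)[N:3](C)[CH2:4]1`

The two reactions shown share their class: either one, taken from left to right as drawn, is a 1,3-dipolar cycloaddition of an azomethine imine to an alkyne.

The same azomethine imine stands on the left-hand side of both reactions. In it, N2 carries the formal negative charge and a methoxycarbonyl group, N3 carries the formal positive charge and a methyl group, and N3 is double-bonded to the methylene carbon C4. Its partner in each case is a terminal alkyne, with C7 triple-bonded to C9 and a hydrogen on C9. The right-hand side of each reaction is one neutral molecule with a five-membered ring made up of N2, N3, C4, C7 and C9. For both members, C4-C7 forms and N2-C9 forms. C4-N3 drops to a single bond, C7-C9 drops to a double bond, and the formal charges on N2 and N3 are gone.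

The one group that is changed is the substituent on C7. In the 3-pyridyl member it is a pyridine ring, joined to C7 through a ring carbon, with the ring nitrogen three bonds from C7. In the methoxymethyl member it is a methylene carbon bonded to C7 and bearing a methoxy group, with the oxygen two bonds from C7. On both sides of each reaction the group sits directly on C7, an atom whose bonds change; on the right-hand side, C7 is a ring atom bonded to C4 and C9.

Only the medium changes; the reaction energies stay electronic and at B3LYP-D3(BJ)/def2-SVP; one definition serves both members: right-hand side less left-hand side, taken between the separate, relaxed molecules of the two sides; the four numbers rest on the structures optimised in the gas phase; a difference of 1.0 kcal/mol or less is too close to call; above that, the lower reaction energy is the more negative or less positive one.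

Taken in the gas phase, the reaction energy is -65.8 kcal/mol in the 3-pyridyl member's case and -70.8 kcal/mol in the methoxymethyl member's: the methoxymethyl member is lower in reaction energy by 5.0 kcal/mol.

The 3-pyridyl member has a reaction energy of -63.3 kcal/mol in a conductor-like polarizable continuum model of toluene, the methoxymethyl member one of -67.5 kcal/mol: the methoxymethyl member is lower in reaction energy by 4.2 kcal/mol.

The methoxymethyl member's reaction energy less the 3-pyridyl member's equals the energy of an exchange on paper, in which the methoxymethyl member's reaction runs forwards and the 3-pyridyl member's backwards.

The 3-pyridyl member's reaction energy shifts by +2.5 kcal/mol between the gas phase and the conductor-like model of toluene; the methoxymethyl member's shifts by +3.3 kcal/mol: the difference goes from -5.0 kcal/mol to -4.2 kcal/mol, a change of 0.8 kcal/mol.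

The count for this class covers 263 pairs built from 257 reactions: the median shift of a reaction energy is 3.1 kcal/mol in size, the median change of a difference 0.3 kcal/mol; eight in ten differences change by 0.7 kcal/mol or less; of 197 pairs with a lower member in the gas phase, that member is still the lower in the conductor-like model of toluene in 191, the other one in none, and the call is too close in 6; this pair was itself counted for the class.

In the case of one more pair from this class, take the difference as it stands in the gas phase and use that value in the conductor-like model of toluene: eight pairs out of ten stay within 0.7 kcal/mol; of the 197 ranked pairs the ranking survives in 191; one reaction energy alone shifts by 3.1 kcal/mol in the median, at least double the 0.3 kcal/mol of a difference; the accuracy of the continuum model is not what these counts test.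

For this pair the rule is off by 0.8 kcal/mol, a miss outside the 0.7 kcal/mol that covers eight pairs in ten; and the methoxymethyl member keeps the lower reaction energy from the gas phase to the conductor-like model of toluene.

How often such an estimate holds was counted on some computed cases of the class; for further cases it may hold less often.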